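Groups first, straight off the drawing: `COC(=O)C[CH2:6][c:1]1[n:3][o:2][c:9](=O)[o:7]1>>COC(=O)C[CH2:6][N:3]=[C:1]=[O:7].O=[C:9]=[O:2]`. The reactant is a five-membered ring carrying one side chain and one exocyclic carbonyl oxygen. On the ring carbon C1 sits the methylene carbon C6, and a second methylene links C6 to a methyl ester. Going round the ring, C1 is double-bonded to N3, N3 is bound to O2, O2 to the carbonyl carbon C9, and C9 to O7, which closes back onto C1. N3 bears no group of its own, and C9 bears only its carbonyl oxygen. Now the changes, for my later self. C6-C1 breaks and C6-N3 forms, a shift of the side chain from ring carbon to neighbouring nitrogen. N3-O2 breaks and C9-O7 breaks, which cuts the ring in two places. C1-O7 rises to a double bond, and O2-C9 rises to a double bond. New in the products: N3 now bears C6, C1 is the isocyanate carbon, doubly bound to N3 and O7, and C9 leaves with O2 and its carbonyl oxygen as carbon dioxide. We have computed 49 reactions of this reaction's class ourselves and counted them into a card (a summary in numbers, counted over reactions of one class); as drawn, each of them is a loss of carbon dioxide from a dioxazolone to an isocyanate (the Lossen type); without exception they start from a 1,4,2-dioxazol-5-one whose position 3 is bound to a CH2 group. Electronic energies throughout, at ωB97M-V/def2-TZVP//B3LYP-D3(BJ)/def2-SVP in the gas phase; barriers are measured from the minimum at the reactant end of the path. The card's median barrier is 41.9 kcal/mol, and eight of ten of its barriers lie between 41.4 kcal/mol and 42.7 kcal/mol. Estimating each member by the median of all the others gives a mean absolute error of 0.4 kcal/mol, and 100% of the members come out within two kcal/mol. The other members' median gives this reaction 41.9 kcal/mol. The calculation on this reaction itself puts the barrier at 42.1 kcal/mol. The range of eight in ten of the card's barriers has this one inside it. The estimate came out 0.2 kcal/mol too low, a miss smaller than the card's mean error of 0.4 kcal/mol. At the saddle point, C6-N3: between 2.20 Å and 2.24 Å in eight of ten of the card's reactions, 2.21 Å by the card's estimate, 2.21 Å in the calculation; C6-C1: between 1.56 Å and 1.58 Å in eight of ten of the card's reactions, 1.57 Å by the card's estimate, 1.57 Å in the calculation; N3-O2: between 1.91 Å and 1.94 Å in eight of ten of the card's reactions, 1.93 Å by the card's estimate, 1.93 Å in the calculation; C9-O7: between 2.15 Å and 2.24 Å in eight of ten of the card's reactions, 2.19 Å by the card's estimate, 2.23 Å in the calculation.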